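`C=[C:7]([CH:1]=O)/[C:9](C)=[N:3]/O`

Read as drawn, the starting structure `C=[C:7](C=O)/[C:9](C)=[N:3]/O` is an oxime whose imine carbon C9 bears a methyl group and is bonded to C7. C7 is itself the inner carbon of a terminal alkene and carries a formyl group. The oxime nitrogen N3 holds the hydroxyl group and is doubly bonded to C9. Two carbon groups thus lie within reach of N3: C7, two bonds away through C9, and the formyl carbon, which the labelling of path 2 calls C1.

The fork can be stated in terms of bonds. On path 1, `C=[C:7](C=O)/[C:9](C)=[N:3]/O>>C=[C:7](C=O)/[N+:3](O)=[C-:9]/C`, C7-N3 forms and C9-C7 breaks. The product `C=[C:7](C=O)/[N+:3](O)=[C-:9]/C` is drawn with a positive formal charge on nitrogen and a negative one on C9. On path 2, `C=[C:7]([CH:1]=O)/[C:9](C)=[N:3]/O>>C=[C:7]=[C:9](C)[N:3](O)[CH:1]=O`, C1-N3 forms and C7-C1 breaks. In the product `C=[C:7]=[C:9](C)[N:3](O)[CH:1]=O`, C7 is the central carbon of a cumulated diene and N3 carries the formyl group. The reacting atoms of path 2 form a ring of four atoms at the transition state.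

The forecaster reasoned that both paths are migrations onto the same nitrogen, and that the comparison should turn on the migrating group and on the product. It reasoned that path 1 would generate a species of carbene character from a closed-shell imine. Such a step should be the reverse of a very favourable carbene rearrangement, and its barrier was expected to be very high. For path 2 the forecaster pictured attack of the nitrogen lone pair on an electrophilic formyl carbon, with the conjugated frame expected to take up the electrons of the breaking bond. The neutral product should be a more ordinary species, in the forecaster's view. The forecaster expected that path 2 would have the lower barrier by a wide gap.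

For the energies, barriers are counted from the minimum at the reactant end of the path; unless something else is named they are given in electronic energy, in the gas phase, at ωB97M-V/def2-TZVP//B3LYP-D3(BJ)/def2-SVP. On the ordering, the blind forecast that path 2 would have the lower barrier holds: the barrier in electronic energy above the minimum at the reactant end of the path at ωB97M-V/def2-TZVP//B3LYP-D3(BJ)/def2-SVP in the gas phase on path 2, 57.5 kcal/mol, is lower than that on path 1, 74.2 kcal/mol. As to the separation between the two, the blind forecast of 25.0 kcal/mol for the gap by which path 2 would lie below the other, both barriers taken in electronic energy above the minimum at the reactant end of the path at ωB97M-V/def2-TZVP//B3LYP-D3(BJ)/def2-SVP in the gas phase, came out 8.3 kcal/mol too large. In the calculation, the barrier in electronic energy above the minimum at the reactant end of the path at ωB97M-V/def2-TZVP//B3LYP-D3(BJ)/def2-SVP in the gas phase of path 2 lies 16.7 kcal/mol below that of path 1, and path 2 is favoured over path 1, of the paths computed. The geometry's own level can be set beside this. There path 1 has a barrier on path 1 of 75.2 kcal/mol in electronic energy above the minimum at the reactant end of the path at B3LYP-D3(BJ)/def2-SVP in the gas phase. Path 2 comes to a barrier on path 2 of 55.7 kcal/mol in electronic energy above the minimum at the reactant end of the path at B3LYP-D3(BJ)/def2-SVP in the gas phase.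

What do the two products contribute? Between the end points, the reaction energy in electronic energy between the minima at the two ends of the path at ωB97M-V/def2-TZVP//B3LYP-D3(BJ)/def2-SVP in the gas phase on path 1, 46.6 kcal/mol, is higher than that on path 2, 16.4 kcal/mol.

The saddle points themselves come next. The optimised structure for path 1 shows lengths of 1.51 Å for C7-N3 and 1.78 Å for C9-C7 at the transition state of path 1. Its counterpart has lengths of 1.50 Å for C1-N3 and 1.95 Å for C7-C1 at the transition state of path 2. How far these bonds have changed requires a definition: the bond orders are of Wiberg's kind, in the IAO basis, at B3LYP-D3(BJ)/def2-SVP. By that count the transition state is late in both paths, and the mean share of their change in bond order that the two forming and breaking bonds have made at the transition state of path 1, 68%, is larger than that at the transition state of path 2, 61%. Within each saddle point the two bonds can be asked about separately. The computed bond orders say that at the transition state of path 1, C9-C7 is less advanced than C7-N3. Likewise, at the transition state of path 2, C1-N3 is further along than C7-C1. On the evenness of the bond changes, the synchronicity at the transition state of path 1, 0.85, and that at the transition state of path 2, 0.87, are about the same.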